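`CC[S@@:2](=O)[O:5][C:9](C)(C)[C:7]#[CH:1]`

In the reactant, sulfur S2 carries an ethyl group and a doubly bonded oxygen, and a single bond joins it to O5. O5 is attached to the tertiary carbon C9, which bears two methyl groups and the alkyne carbon C7; the alkyne ends at C1, which carries one hydrogen. S2 is drawn with a defined configuration. The step as drawn is `CC[S@@:2](=O)[O:5][C:9](C)(C)[C:7]#[CH:1]>>CC[S:2](=O)([CH:1]=[C:7]=[C:9](C)C)=[O:5]`. As drawn, from left to right, this step is a [2,3] rearrangement of a propargyl sulfinate to an allenyl sulfone. The C9-O5 bond breaks, and the new bond C1-S2 forms at the alkyne end remote from C9. At the saddle point, S2, O5, C9, C7 and C1 form a ring of five atoms. In the product, O5-S2 has risen to a double bond, and S2 bears two doubly bonded oxygens, the ethyl group and C1. C1-C7 has dropped from a triple to a double bond, and C7-C9 has risen to a double bond, giving a three-carbon allene chain that ends at the dimethyl-substituted C9. Electronic energies in the gas phase, barriers from the reactant at its lowest located minimum; both levels on geometries from B3LYP-D3(BJ)/def2-SVP. +0.3 kcal/mol: by so much this step's barrier moves from B3LYP-D3(BJ)/def2-SVP, 30.8 kcal/mol, to ωB97M-V/def2-TZVP, 31.1 kcal/mol. The median move among 85 steps of its class computed alike is -4.6 kcal/mol; eight of ten of those steps lie between -6.4 kcal/mol and +0.5 kcal/mol: this step lies inside that span. The class's median move, -4.6 kcal/mol, is smaller than the allowance, so it is the allowance that counts; what carries over to a next step computed alike is the barrier at B3LYP-D3(BJ)/def2-SVP plus the class's median, with an allowance of 5.1 kcal/mol, as an estimate of the barrier at ωB97M-V/def2-TZVP: it held in eight of ten or more of these steps. By themselves this step's two barriers differ by 0.3 kcal/mol; once the median is added the distance is 4.9 kcal/mol (the sum: 26.2 kcal/mol): within the allowance; here the barrier at B3LYP-D3(BJ)/def2-SVP taken as it is lies nearer than the sum. This step is itself among the 85 steps counted.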